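At the transition state of this ring closure, which of the two new bonds is the shorter?

Look at the reaction as drawn: `n1c(SC[C:4]#[CH:9])nn2c1nc(C)cc2NN.c1c(ccc(c1)C[N:7]=[N+:3]=[N-:6])F>>Cc1cc(NN)n2nc(SC[c:4]3[n:7](Cc4ccc(F)cc4)[n:3][n:6][cH:9]3)nc2n1`. The reaction is a cycloaddition of an azide to a terminal alkyne that gives the 1,5-triazole.

What can you read off the structures? C9 is the terminal alkyne carbon and carries a hydrogen. C4 is the inner alkyne carbon, and it carries the methylene group that links through sulfur to the fused ring system. In the azide, N7 carries the fluorobenzyl methylene, N3 is the central nitrogen and N6 is the terminal one.

Which bonds have to form? C9-N6 forms, and C4-N7 forms. The product carries a five-membered ring. In that ring, N7 with its benzyl group is bonded to C4 with its methylene group. Does the drawn skeleton lose anything? It does not: C9-C4, N7-N3 and N3-N6 all stand in the ring of the product.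

That leaves you with open questions. How close are the reacting atoms at the transition state? How far have the bonds changed there? Which partner gives electrons? How large is the barrier? Both energies and geometries come from a neural network potential, OrbMol v2. The potential approximates ωB97M-V/def2-TZVPD. A small network trained on like steps at the potential's target DFT level corrected both geometries and energies.

Take the distances. C9-N6 at the saddle, 2.09 Å, is shorter than C4-N7, 2.17 Å. For comparison, the product shows C9-N6 of length 1.36 Å at the path's product end and a C4-N7 distance of 1.36 Å at the end of the path.

What about the bonding between those atoms? For what comes next, the charges and the Wiberg bond orders were taken from GFN2-xTB. The forming bonds appear as C9-N6 with a bond order of 0.31 in the transition state and C4-N7 with a bond order of 0.24. The bonds that the partners bring with them show C9-C4 with a bond order of 2.55, N7-N3 with a bond order of 1.47 and N3-N6 with a bond order of 2.04.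

Which partner gives electrons? The substrate has given up electron density at the transition state, and the fluorobenzyl azide has taken up electron density at the transition state.

Now the energy. For the energies, barriers count from the partners' complex, as gas-phase electronic energy.

How high is the climb? The calculation shows a 24.8 kcal/mol barrier. And the balance of the whole step? It comes out with a reaction energy of -69.5 kcal/mol, between the two end minima. Just one starting arrangement and conformer of the partners was followed.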